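`C[C:1](C)=[N+:8]=[N-:6].Fc1ccc(C[C:9]#[CH:2])cc1`

The ring of reacting atoms at the saddle point has five members: C1, N8, N6, C9 and C2. They belong to this step, as drawn: `C[C:1](C)=[N+:8]=[N-:6].Fc1ccc(C[C:9]#[CH:2])cc1>>C[C:1]1(C)[N:8]=[N:6][C:9](Cc2ccc(F)cc2)=[CH:2]1`. As drawn, from left to right, this step is a 1,3-dipolar cycloaddition of a diazo compound to an alkyne.

On the left, C1 is the diazo carbon with its two methyl groups, joined to N8, and N8 is joined to the end nitrogen N6. In the other partner, C9 and C2 are the two alkyne carbons: C9 carries the methylene group that leads to the fluorophenyl ring, and C2 carries a hydrogen. Two bonds form, C1-C2 and N6-C9. C1-N8 drops to a single bond, and C2-C9 drops to a double bond. C1 keeps both methyl groups and ends up as a saturated ring carbon in the product.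

The saddle point and the minima on both sides were optimised at B3LYP-D3(BJ)/def2-SVP in the gas phase, and every other level below is a single point on those geometries. As somebody who reads such barriers in papers, I have two questions. How much does the barrier of this one saddle point depend on the level? And how high does it stand at each of them? The setting, unless another is named: electronic energy, B3LYP-D3(BJ)/def2-SVP, the gas phase, with a barrier measured from the separated molecules.

Take the first single point. From B3LYP-D3(BJ)/def2-SVP to M06-2X/6-311+G(d,p)//B3LYP-D3(BJ)/def2-SVP the barrier, counted from the separated molecules, rises by 2.6 kcal/mol; both barriers are in electronic energy in the gas phase. Now keep the method name and change the basis set. From B3LYP-D3(BJ)/def2-SVP to M06-2X/def2-TZVP//B3LYP-D3(BJ)/def2-SVP the barrier, counted from the separated molecules, rises by 4.9 kcal/mol; both barriers are in electronic energy in the gas phase. Next comes a level with another name. From B3LYP-D3(BJ)/def2-SVP to ωB97M-V/def2-TZVP//B3LYP-D3(BJ)/def2-SVP the barrier, counted from the separated molecules, rises by 3.0 kcal/mol; both barriers are in electronic energy in the gas phase. One level remains. From B3LYP-D3(BJ)/def2-SVP to ωB97X-D/def2-SVP//B3LYP-D3(BJ)/def2-SVP the barrier, counted from the separated molecules, rises by 3.1 kcal/mol; both barriers are in electronic energy in the gas phase.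

What, then, are the barriers themselves, in the same order? Level after level on the same structures (the saddle point and the minima on both sides, from B3LYP-D3(BJ)/def2-SVP), the barrier in electronic energy above the separated molecules in the gas phase reads 9.0 kcal/mol at B3LYP-D3(BJ)/def2-SVP, 11.6 kcal/mol at M06-2X/6-311+G(d,p), 13.9 kcal/mol at M06-2X/def2-TZVP, 12.0 kcal/mol at ωB97M-V/def2-TZVP and 12.1 kcal/mol at ωB97X-D/def2-SVP.

Now the other end of the step, the ring product against the separate diazo compound and alkyne. The geometry's own level gives a reaction energy of -57.6 kcal/mol at B3LYP-D3(BJ)/def2-SVP in the gas phase, in electronic energy, between the separate, relaxed molecules of the two sides. The first single point returns a reaction energy of -58.6 kcal/mol at M06-2X/6-311+G(d,p)//B3LYP-D3(BJ)/def2-SVP in the gas phase, in electronic energy, between the separate, relaxed molecules of the two sides. With the other basis set the calculation returns a reaction energy of -55.4 kcal/mol at M06-2X/def2-TZVP//B3LYP-D3(BJ)/def2-SVP in the gas phase, in electronic energy, between the separate, relaxed molecules of the two sides. Then comes a reaction energy of -61.0 kcal/mol at ωB97M-V/def2-TZVP//B3LYP-D3(BJ)/def2-SVP in the gas phase, in electronic energy, between the separate, relaxed molecules of the two sides. The remaining level gives a reaction energy of -63.6 kcal/mol at ωB97X-D/def2-SVP//B3LYP-D3(BJ)/def2-SVP in the gas phase, in electronic energy, between the separate, relaxed molecules of the two sides.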